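On seeing `C/[CH:4]=[N:6]\C[C:8](C)=[C:7]=O` drawn beside `C[CH:4]1[C:7](=O)[C:8]2(C)C[N:6]12`, the forecaster thought of a double ring closure in a single event. The drawn structures show what has to happen. C4 is the carbon of the imine and N6 its nitrogen; C7 is the ketene carbon that carries the oxygen, and C8 is the ketene carbon that carries a methyl group. A methylene group already links N6 to C8. The bond C4-C7 forms, and the bond C8-N6 forms. In the product N6, C8 and the methylene carbon make up a three-membered ring, while C4, C7, C8 and N6 make up a four-membered ring that holds the ketone carbon. The double bond C8-C7 drops to a single bond, and the double bond C4-N6 drops to a single bond. In labelled form the step is `C[C:8](C/[N:6]=[CH:4]\C)=[C:7]=O>>C[C:8]12C[N:6]1[CH:4](C)[C:7]2=O`.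

The forecaster reasoned that the pairing of the ends goes against the natural polarity of the two groups. It reasoned that the nitrogen would normally seek the central ketene carbon, whereas here it should have to go to the methyl-bearing end. The forecaster judged that end to be the electron-rich one, and it thought that the methyl group would add to its electron density. The imine carbon was thought to be an electrophilic centre that would have to join another electrophilic centre. The forecaster argued that closing two small rings at once should add to the cost, so it expected a barrier above that of an ordinary cyclisation of a ketene with an imine. For the geometry, the forecaster assumed that an energetically unfavourable step should have a transition state that looks like the product, with both new bonds already short. It expected the nitrogen-carbon contact to be the more advanced of the two, because the forecaster pictured the methylene link keeping these atoms close from the start. The carbon-carbon contact would then trail slightly and stay somewhat longer.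

Now to the calculation, and to a convention for its energies: what follows is electronic energy at M06-2X/def2-TZVP on geometries from B3LYP-D3(BJ)/def2-SVP in the gas phase wherever nothing else is named, with each barrier counted from the minimum at the reactant end of the path. The saddle point, in which the reacting atoms form a ring of four atoms, is reached over a 41.8 kcal/mol barrier in electronic energy above the minimum at the reactant end of the path at M06-2X/def2-TZVP//B3LYP-D3(BJ)/def2-SVP in the gas phase. On this height, the blind forecast of 40.0 kcal/mol for the barrier in electronic energy above the minimum at the reactant end of the path at M06-2X/def2-TZVP//B3LYP-D3(BJ)/def2-SVP in the gas phase was 1.8 kcal/mol too low, which counts as a hit. The product end of the path lies at a reaction energy of 5.8 kcal/mol in electronic energy between the minima at the two ends of the path at M06-2X/def2-TZVP//B3LYP-D3(BJ)/def2-SVP in the gas phase.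

The geometry of the saddle point comes next, one bond at a time. The optimised structure has C4-C7 measuring 1.77 Å at the transition state, against C4-C7 measuring 1.54 Å at the product end of the path. The blind forecast of 2.05 Å for C4-C7 at the transition state was 0.28 Å too long. The other contact appears as C8-N6 measuring 2.13 Å, to be set beside C8-N6 measuring 1.52 Å at the product end of the path. For this distance, the blind forecast of 1.95 Å for C8-N6 at the transition state was 0.18 Å too short.

Lengths alone do not say how much bonding is present, and for that a further convention is needed: the charges are IAO charges and the bond orders are of Wiberg's kind, in the IAO basis, at B3LYP-D3(BJ)/def2-SVP. By this count the saddle point has C4-C7 with a bond order of 0.59 at the transition state and C8-N6 with a bond order of 0.30. The two former double bonds are found as C8-C7 with a bond order of 1.33 and C4-N6 with a bond order of 1.28. As a measure of progress, C4-C7 has covered 63% of the way to its product bond order, and C8-N6 has covered 33% of the way to its product bond order. The forecast that the nitrogen-carbon contact would be the more advanced does not hold: C4-C7 leads. The vibration that carries the molecule over the saddle has a single imaginary frequency of 458i cm-1, and of the stretching of the two forming bonds in the imaginary mode, C4-C7 makes up 96%. As an average, the two forming bonds have made 48% of their change in bond order on average at the transition state. That leaves the position of the saddle point along the path: the blind forecast that the transition state would be late does not hold: the saddle point is central.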